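What did the forecaster have to go on? It had the two drawn structures, `C[NH:8][CH:5](C#N)[C:7]#N` and `C[NH+:8]([C:7]#N)[CH-:5]C#N`, the list of bonds that change, and the conditions of the calculation. It had no energy, no distance and no charge. What can anyone read off the drawing? The reactant has a carbon C5 that bears two cyano groups and an amine nitrogen N8 with a methyl group. One cyano carbon, C7, moves from C5 to N8. The bond N8-C7 forms. The bond C5-C7 breaks. C5, C7 and N8 make a ring of three atoms at the saddle point, and the product is drawn with a positive formal charge on N8 and a negative one on C5.

How did the forecaster get from there to a barrier? The forecaster reasoned that a product with separated charges would lie high above the neutral reactant with nothing around it to steady the charges. It reasoned that the carbanion would have only one remaining cyano group to spread its charge into. The forecaster concluded that the barrier would have to lie above that climb. It expected a further cost from giving up a carbon-carbon bond for a weak nitrogen-carbon bond in a three-centre arrangement.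

What did it say of the saddle point? The forecaster argued that so steep a step should have a late transition state. It expected the carbon-carbon bond to be stretched and largely broken, and it expected the new nitrogen-carbon bond to be substantially formed but still long. The forecaster thought the forming bond would be somewhat shorter than the breaking one.

What has to be known now? The geometry comes before anything else. The calculation gives lengths of 1.42 Å for N8-C7 and 1.88 Å for C5-C7 at the transition state. These need reference points: the calculation gives a C5-C7 distance of 1.49 Å at the reactant end of the path, and for the new bond an N8-C7 distance of 1.41 Å at the product end of the path.

How far has each bond changed? A convention is needed here: by bond order is meant the Wiberg bond order in the IAO basis, by charge the IAO charge, at B3LYP-D3(BJ)/def2-SVP. With that in hand, N8-C7 has covered 90% of the way to its product bond order at the transition state, and C5-C7 has covered 66% of the way to its product bond order. On the relation between the two, N8-C7 is further along than C5-C7 at the transition state. Which bond still moves at the saddle point? The calculation finds a single imaginary frequency of 380i cm-1, and in that mode C5-C7 makes up 95% of the stretching of the two forming and breaking bonds in the imaginary mode.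

Where does the charge go? The calculation puts C5 with a charge of -0.04 e at the reactant end of the path and N8 with a charge of -0.37 e. At the saddle point it puts C5 with a charge of -0.29 e at the transition state and N8 with a charge of -0.08 e.

How high is the climb? One convention is fixed beforehand: energies are given in electronic energy at ωB97M-V/def2-TZVP//B3LYP-D3(BJ)/def2-SVP in the gas phase, unless something else is named, and a barrier is counted from the minimum at the reactant end of the path. The calculation gives a reaction energy of 62.3 kcal/mol in electronic energy between the minima at the two ends of the path at ωB97M-V/def2-TZVP//B3LYP-D3(BJ)/def2-SVP in the gas phase. For the saddle point it gives a barrier of 74.4 kcal/mol in electronic energy above the minimum at the reactant end of the path at ωB97M-V/def2-TZVP//B3LYP-D3(BJ)/def2-SVP in the gas phase.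

Now the guesses, one at a time. On the energy: the blind forecast of 62.0 kcal/mol for the barrier in electronic energy above the minimum at the reactant end of the path at ωB97M-V/def2-TZVP//B3LYP-D3(BJ)/def2-SVP in the gas phase came out 12.4 kcal/mol too low. On the forming bond: the blind forecast of 1.85 Å for N8-C7 at the transition state came out 0.43 Å too long. On the breaking bond: the forecast of 2.05 Å for C5-C7 came out 0.17 Å too long. On the place of the saddle point along the path: the blind forecast that the transition state would be late holds: this is a late transition state.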